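Notes to self on `C=CC=C` plus `C=C[N+](=O)[O-]`, starting from what the drawings show. The diene `[CH2:9]=[CH:2][CH:7]=[CH2:6]` carries nothing but hydrogens: C9 and C6 are methylene ends, C2 and C7 are the inner carbons. In `O=[N+]([O-])[CH:8]=[CH2:1]` the nitro group stands on C8, and C1 is a bare methylene end. The nitrogen is drawn with a formal positive charge and one oxygen with a formal negative charge.

The full labelled reaction for one of the two paths is `[CH2:9]=[CH:2][CH:7]=[CH2:6].O=[N+]([O-])[CH:8]=[CH2:1]>>O=[N+]([O-])[C@@H:8]1[CH2:6][CH:7]=[CH:2][CH2:9][CH2:1]1`. Two bonds form: C9-C1 is a new bond and C6-C8 is a new bond. C2-C7 rises to a double bond. C9-C2 drops to a single bond, C7-C6 drops to a single bond, and C1-C8 drops to a single bond. The product is a ring of six carbons with the nitro group on C8, which becomes a stereocentre.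

The fork is not in the bonds, which are the same for both paths. It is in the approach, which goes by the names exo and endo. The exo path ends at `O=[N+]([O-])[C@@H]1CC=CCC1`, the endo path at `O=[N+]([O-])[C@H]1CC=CCC1`. These are mirror images, and the hand drawn is arbitrary: each path gives both enantiomers. In both, the reacting atoms form a ring of six atoms at the transition state.

What would one expect from the structures alone? The forecaster reasoned that the endo approach would bring the nitro group close to the inner carbons of the diene. It reasoned that the positive nitrogen would then attract the density developing there, and that this attraction would stabilise the endo transition state. The exo approach was expected to offer nothing of that kind. The forecaster thought that an unsubstituted diene and a flat nitro group would put little in the way of this approach. With no solvent around, the attraction should be at its fullest. The forecaster expected that the endo path would have the lower barrier.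

Convention for the energies: what follows is electronic energy at ωB97M-V/def2-TZVP on geometries from B3LYP-D3(BJ)/def2-SVP in the gas phase wherever nothing else is named, with each barrier counted from the separated molecules. On the two barriers, the blind forecast that the endo path would have the lower barrier does not hold: the barrier in electronic energy above the separated molecules at ωB97M-V/def2-TZVP//B3LYP-D3(BJ)/def2-SVP in the gas phase on the exo path, 15.6 kcal/mol, and that on the endo path, 15.1 kcal/mol, are about the same.

For the gap itself, the barrier in electronic energy above the separated molecules at ωB97M-V/def2-TZVP//B3LYP-D3(BJ)/def2-SVP in the gas phase of the endo path and that of the exo path lie 0.5 kcal/mol apart, which counts as about the same. My note for the ranking: the endo path and the exo path lie too close to name a winner.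

Now the geometries, path by path. A definition is needed here: by bond order is meant the Wiberg bond order in the IAO basis, by charge the IAO charge, at B3LYP-D3(BJ)/def2-SVP. In the exo saddle point, C6-C8 at the exo transition state, 2.46 Å, is longer than C9-C1, 2.12 Å, and at the exo transition state, C6-C8 is less advanced than C9-C1. Turning to endo, C9-C1 at the endo transition state, 2.13 Å, is shorter than C6-C8, 2.43 Å, and at the endo transition state, C6-C8 is less advanced than C9-C1. As for the position along the path, the transition state is early in both paths.

Side by side, the two paths are about the same in the C9-C1 distance, the C6-C8 distance, the charge on C9, the charge on C6, the charge on C1 and the charge on C8, all at the transition state.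

How do the product sides compare? The calculation finds that the reaction energy in electronic energy between the separate, relaxed molecules of the two sides at ωB97M-V/def2-TZVP//B3LYP-D3(BJ)/def2-SVP in the gas phase on the exo path, -50.6 kcal/mol, and that on the endo path, -50.6 kcal/mol, are about the same.

Last check, the barriers at the level of the geometries: the barrier in electronic energy above the separated molecules at B3LYP-D3(BJ)/def2-SVP in the gas phase on the exo path, 8.6 kcal/mol, and that on the endo path, 8.2 kcal/mol, are about the same.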